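Take the reaction as drawn, `C[c:9]1[n:8][cH:4][c:5](N)[n:1]1N>>C[C:9]1=[N:8][CH:4]1/[C:5](N)=[N:1]/N`, and read off the groups on its atoms: C9 carries a methyl group, C5 an amino group, N1 another amino group and C4 one hydrogen, while N8 carries nothing beyond its two ring bonds. A class here gathers steps in which the same bonds change; in this step a carbon-carbon bond forms, an aromatic carbon-nitrogen bond breaks, two aromatic carbon-nitrogen bonds become double bonds, an aromatic carbon-carbon bond becomes a single bond and an aromatic carbon-nitrogen bond becomes a single bond; its fellow members are steps that start from one molecule, from two public data sets, recomputed here. Membership goes by the changing bonds and by which of them share an atom, not by what else the molecule bears; the largest member has 9 non-hydrogen atoms. What do you have on the left? One molecule, built on a five-membered aromatic ring of N1, C5, C4, N8 and C9. The two ring nitrogens lie on either side of C9, and C4 lies between C5 and N8. Which bonds change? N1-C9 breaks, which opens the five-membered ring at that point. C9-C4 forms, a new bond between the two ring atoms that flank N8. C5-C4 drops to a single bond, and so does C4-N8. N1-C5 rises to a double bond, and so does C9-N8. What is new on the right? A three-membered ring of C9, N8 and C4. C9 now bears the methyl group and its two ring bonds. C4 bears its hydrogen and an open chain through C5, and N1 stands in that chain with its amino group, linked to C5 alone. In this class one molecule passes through the saddle point; its barriers here are measured from the minimum at the reactant end of the path, at B3LYP-D3(BJ)/def2-SVP, gas phase, on that level's own geometries and harmonic frequencies. Zero-point energy is what a molecule's vibrations keep at absolute zero; a barrier takes in its change from starting point to saddle point. This step's barrier goes from 89.7 kcal/mol in electronic energy to 86.1 kcal/mol with zero-point energy: by -3.6 kcal/mol. Over 51 counted steps of the class: a median correction of -3.8 kcal/mol, -4.5 kcal/mol to -3.1 kcal/mol for four in five; this step's correction lies inside that range. A margin of 0.7 kcal/mol around the electronic barrier less 3.8 kcal/mol took in at least four in five of these steps: keep it for a further step. Here: 85.9 kcal/mol with the median correction, 86.1 kcal/mol by the calculation: 0.2 kcal/mol apart, inside the margin.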